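We put the step on the board and read the groups around the reacting atoms: `CC(=O)/[CH:5]=[N+:4](/C)[O-:3].CN(C)C(=O)[CH:6]=[CH2:9]>>CC(=O)[C@@H:5]1[N:4](C)[O:3][CH2:9][C@@H:6]1C(=O)N(C)C`

On the left, C5 carries an acetyl group and one hydrogen and is double-bonded to N4. N4 bears a methyl group and O3, with a formal positive charge on N4 and a formal negative charge on O3. In the second molecule, C6 carries the dimethylcarbamoyl group, and C9 is a methylene end. Following the labels across the arrow, two bonds form, C5-C6 and O3-C9. C5-N4 drops to a single bond, and C6-C9 drops to a single bond. The product has a five-membered ring holding C5, N4, O3, C9 and C6.

As drawn, from left to right, this step is a 1,3-dipolar cycloaddition of a nitrone to an alkene.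

We have one saddle point for this step. It was optimised at B3LYP-D3(BJ)/def2-SVP, along with the minima on both sides, and every other level here is a single point on those geometries. How high is the barrier on these structures? What does B3LYP/def2-SVP do to that number, and what do M06-2X/6-311+G(d,p) and M06-2X/def2-TZVP do? And where does the product side come out at each level?

Before we write any energy on the board, unless the sentence names something else, read every energy as electronic energy at B3LYP-D3(BJ)/def2-SVP in the gas phase and every barrier as measured from the separated molecules.

We begin with the shifts and keep the basis set for the moment. With B3LYP-D3(BJ)/def2-SVP as the reference, B3LYP/def2-SVP//B3LYP-D3(BJ)/def2-SVP gives a barrier, counted from the separated molecules, that is 12.2 kcal/mol higher, in electronic energy in the gas phase.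

Two further levels remain, and they differ from each other in basis set. With B3LYP-D3(BJ)/def2-SVP as the reference, M06-2X/6-311+G(d,p)//B3LYP-D3(BJ)/def2-SVP gives a barrier, counted from the separated molecules, that is 3.2 kcal/mol higher, in electronic energy in the gas phase. For the last of them, with B3LYP-D3(BJ)/def2-SVP as the reference, M06-2X/def2-TZVP//B3LYP-D3(BJ)/def2-SVP gives a barrier, counted from the separated molecules, that is 5.5 kcal/mol higher, in electronic energy in the gas phase.

Now for the heights themselves, in the same order of levels. Our reference is a 9.5 kcal/mol barrier in electronic energy above the separated molecules at B3LYP-D3(BJ)/def2-SVP in the gas phase. Next on the board goes a 21.7 kcal/mol barrier in electronic energy above the separated molecules at B3LYP/def2-SVP//B3LYP-D3(BJ)/def2-SVP in the gas phase. The calculation then assigns this saddle point a 12.7 kcal/mol barrier in electronic energy above the separated molecules at M06-2X/6-311+G(d,p)//B3LYP-D3(BJ)/def2-SVP in the gas phase. The final line on our list is a 15.0 kcal/mol barrier in electronic energy above the separated molecules at M06-2X/def2-TZVP//B3LYP-D3(BJ)/def2-SVP in the gas phase.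

That leaves the two ends of the step, the reactants against the product, and we keep the order of levels. We start from a reaction energy of -29.1 kcal/mol in electronic energy between the separate, relaxed molecules of the two sides at B3LYP-D3(BJ)/def2-SVP in the gas phase. Beside it we write a reaction energy of -18.4 kcal/mol in electronic energy between the separate, relaxed molecules of the two sides at B3LYP/def2-SVP//B3LYP-D3(BJ)/def2-SVP in the gas phase. The third line carries a reaction energy of -35.0 kcal/mol in electronic energy between the separate, relaxed molecules of the two sides at M06-2X/6-311+G(d,p)//B3LYP-D3(BJ)/def2-SVP in the gas phase. The column closes with a reaction energy of -32.6 kcal/mol in electronic energy between the separate, relaxed molecules of the two sides at M06-2X/def2-TZVP//B3LYP-D3(BJ)/def2-SVP in the gas phase.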